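`[CuH:5]<-1(<-[C:1]2N(c3c(cccc3C)C)C=CN2c2c(C)cccc2C)<-[CH2:2]=[CH:4]1CN(CC)C(=O)[C@@]1([C@@H](C1)CN)c1sccc1`

Both sides of this step carry the same long arm: a tertiary amide with an ethyl group on its nitrogen and its carbonyl carbon joined to a cyclopropane ring. That ring carbon holds a thienyl ring as well, and the neighbouring ring carbon carries an aminomethyl group, with both ring stereocentres drawn the same on each side. The carbene carbon C1 sits on copper on both sides too, between its two ring nitrogens. The arm reaches the moving part through a methylene group on the amide nitrogen, and that methylene is attached to C4.

Here is the step, with the hydride and the side-on alkene on the left and the alkyl copper on the right: `[CuH:5]<-1(<-[C:1]2N(c3c(cccc3C)C)C=CN2c2c(C)cccc2C)<-[CH2:2]=[CH:4]1CN(CC)C(=O)[C@@]1([C@@H](C1)CN)c1sccc1>>[Cu:5](<-[C:1]1N(C=CN1c1c(C)cccc1C)c1c(cccc1C)C)[C@H:4]([CH3:2])CN(C(=O)[C@@]1([C@@H](C1)CN)c1cccs1)CC`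

The step is an insertion of an alkene into a copper-hydrogen bond that leaves copper on the inner carbon. At the start Cu5 holds a dixylyl imidazolylidene carbene. Next to C1, Cu5 carries the hydride H5 and the alkene C4-C2, a terminal alkene in which C2 is the methylene end and C4 is the carbon bearing the arm. As drawn, C2-H5 forms while Cu5-H5 and Cu5-C2 break. On the right, C2 has become a methyl group, and C4 carries Cu5, C2, one hydrogen and the methylene of the arm, which makes it a new stereocentre.

Both energies and geometries are those of OrbMol v2, which is a neural network potential; OrbMol v2 approximates ωB97M-V/def2-TZVPD, and a small network taught at that level on similar steps corrected energies and geometries alike.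

Now the open questions from the drawing. Which end of the alkene can take copper? The direction of addition was set by the drawing and not found by the calculation, and the direction with Cu5 on C2 is not told here. Does the hydride have another target in this molecule, such as the amide carbonyl? Whether the hydride would take another group of the molecule first was not examined. What spin state applies? The complex was taken as a singlet throughout.

On to the shape at the three points, starting with H5, the atom in motion. Cu5-H5 runs from 1.57 Å before the step to 1.62 Å at the saddle. C2-H5 passes from 1.58 Å at the saddle point to 1.10 Å after the step. Then the carbon pair of the alkene. C4-C2 is 1.45 Å in the transition state, against 1.38 Å before the step and 1.53 Å after the step. Next comes the contact between copper and the methylene end. Before the step Cu5-C2 is 2.01 Å, at the saddle point 2.02 Å, after the step 2.95 Å. Last, the two carbons on the metal. Cu5-C4 is 1.95 Å after the step. Cu5-C1 is 1.90 Å at the transition state and 1.93 Å after the step.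

Then the energies. Counting starts at the first minimum, in gas-phase electronic energy. Getting over the saddle point takes a barrier that comes to 14.2 kcal/mol. The barrier is that of one initial conformer. The step ends 18.7 kcal/mol below its start. What about the vibrations of H5? Zero-point energy is missing from the electronic energies, and a hydrogen moves in this step.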